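Bonds to sort out, on the step as drawn: `C([C@@H](C(OC)=O)[C:3](C(=O)O)=[CH2:9])CCC[C@H](O)C.[C:6](C)(C)C>>C(C[C@H]([C:3](C(=O)O)[CH2:9][C:6](C)(C)C)C(=O)OC)CC[C@@H](C)O`. C9-C6 forms, joining C9 of the substrate to C6, the radical carbon of the tert-butyl radical. Nothing breaks outright. C9-C3 turns into a single bond. What happens here is an attack of a carbon radical at the unsubstituted end of an alkene that bears a carbonyl group.

Now the neighbours, read off the drawing. C6 carries three methyl groups. C9 carries two hydrogens and has C3 as its only carbon neighbour in the substrate. C3 carries the carboxylic acid group and a carbon that holds the ester group and the long chain with its hydroxyl group. In the drawn product the radical carbon is C3, right beside the carboxylic acid group.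

Questions for later me: how close do C6 and C9 get at the transition state? How far has the C9-C3 double bond stretched there? How large is the barrier, and where does the energy stand for the product?

Reference for the double bond: the substrate side has C9-C3 at 1.33 Å in the path's first minimum. The transition state shows C9-C6 at 2.32 Å at the transition state, alongside C9-C3 at 1.36 Å in the transition structure. On the product side the two bonds appear as C9-C6 at 1.58 Å in the path's last minimum and C9-C3 at 1.49 Å at the product end of the path.

On to the energies, where numbers mean gas-phase electronic energy, measured from the two partners' complex. Both energies and geometries were obtained with OrbMol v2 (a neural network potential).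

So how high is the climb to join C6 and C9? The computation finds a 1.9 kcal/mol barrier. And the product side? This addition comes with a -24.7 kcal/mol reaction energy, between the path's two minima. The start is one located arrangement of the partners, in one conformer, which need not be the lowest. The potential imitates ωB97M-V with def2-TZVPD.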